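`C[N+:3](=[CH2:5])[N-:1]C(=O)C(F)(F)F.N#CC[C:2]#[CH:9]>>C[N:3]1[CH2:5][CH:9]=[C:2](CC#N)[N:1]1C(=O)C(F)(F)F`

`C[N+:3](=[CH2:5])[N-:1]C(=O)C(F)(F)F.c1cc([C:2]#[CH:9])ccn1>>C[N:3]1[CH2:5][CH:9]=[C:2](c2ccncc2)[N:1]1C(=O)C(F)(F)F`

Taken from left to right as drawn, the one reaction is a 1,3-dipolar cycloaddition of an azomethine imine to an alkyne and so is the other.

The cyanomethyl member and the 4-pyridyl member have the same azomethine imine on the left-hand side. In it, N3 carries a positive formal charge, a methyl group and a double bond to the methylene carbon C5; N1, bonded to N3, carries a negative formal charge and a trifluoroacetyl group. Beside it stands a terminal alkyne in each member: a triple bond joins C9 and C2, with hydrogen on C9 and the varied group on C2. The right-hand side of each reaction is a single neutral molecule built around a five-membered ring with two adjacent nitrogen atoms. In that product C5-C9 forms and N1-C2 forms, two new bonds that the left-hand side lacks. C5-N3 drops to a single bond, C9-C2 drops to a double bond, and the formal charges on N3 and N1 are gone. The one group that is changed stands on C2, an atom whose bonds change, on both sides of the arrow: on the alkyne carbon at the left, and on the ring carbon bonded to N1 at the right. In the cyanomethyl member a methylene carbon is attached directly to C2, and the cyano group sits on that methylene carbon, one atom removed from C2. In the 4-pyridyl member a pyridine ring is attached directly to C2 through the ring carbon opposite its ring nitrogen.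

Which member has the lower, that is the more negative, reaction energy is said only for differences above 1.0 kcal/mol; structures are not part of the comparison: reactants and products are the gas-phase ones in both media; one definition serves both members: right-hand side less left-hand side, taken between the separate, relaxed molecules of the two sides; the level B3LYP-D3(BJ)/def2-SVP and electronic energy are common to the four reaction energies.

In the gas phase, -63.9 kcal/mol is computed as the reaction energy of the cyanomethyl member, -59.8 kcal/mol as that of the 4-pyridyl member: a difference of 4.1 kcal/mol, and the cyanomethyl member lies lower.

In a conductor-like polarizable continuum model of acetonitrile the reaction energy of the cyanomethyl member is -57.3 kcal/mol and that of the 4-pyridyl member -54.7 kcal/mol: the cyanomethyl member is lower in reaction energy by 2.6 kcal/mol.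

The difference, the 4-pyridyl member's reaction energy less the cyanomethyl member's, is itself a reaction energy: that of a formal exchange, the 4-pyridyl member's reaction run forwards and the cyanomethyl member's run backwards.

From the gas phase to the conductor-like model of acetonitrile, +6.6 kcal/mol is the shift of the cyanomethyl member's reaction energy and +5.1 kcal/mol that of the 4-pyridyl member's: the difference goes from +4.1 kcal/mol to +2.6 kcal/mol, a change of 1.5 kcal/mol.

For this class the count runs over 79 pairs, which draw on 92 reactions: a reaction energy shifts by 5.1 kcal/mol in the median, a difference by 0.7 kcal/mol (sizes only); eight in ten differences change by 1.6 kcal/mol at most; a lower member is named in the gas phase in 55 pairs; in the conductor-like model of acetonitrile that member stays lower in 52, gives way in none, and the call is too close in 3; this pair was itself counted.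

For one more pair from the class, no correction is applied: the difference in the gas phase is taken over in the conductor-like model of acetonitrile, and eight times out of ten that misses by 1.6 kcal/mol or less; the ranking is kept in 52 of 55 ranked pairs; single reaction energies are shifted at least twice as much, 5.1 kcal/mol against 0.7 kcal/mol in the median; the 1.6 kcal/mol reflects how the differences scatter, not how accurate the continuum model is.

This pair's own difference changes by 1.5 kcal/mol between the two settings, within the rule's 1.6 kcal/mol; the cyanomethyl member stays the lower member, in the gas phase and in the conductor-like model of acetonitrile.

How often such an estimate holds was counted on some computed cases of the class; for further cases it may hold less often.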